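The problem as it is set: take the step `C[C:8]1=[C:2](C)[C:4](C)(N)[CH:7]1N>>C[C:8](=[CH:7]/N)/[C:2](C)=[C:4](/C)N`. How high is the barrier, and how long is C4-C7 at the transition state? On the convention of the answer: barriers are counted from the reactant as the data set optimised it on its own; unless something else is named they are given in electronic energy, in the gas phase, at B3LYP-D3/TZVP. Bond orders and charges are ours, at B3LYP-D3(BJ)/def2-SVP on the geometries of the RGD1 data set; the energies are that set's own, at B3LYP-D3/TZVP; the set assigned the saddle point to this reaction with a trained classifier, and it reports no path followed from it at a DFT level. The data set lists this step in the opposite direction: the side told here as the reactant is the one that it lists as the product, and the barrier told here is counted from the data set's own energies of the saddle point and of that side.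

Begin with the drawing of the reactant, `C[C:8]1=[C:2](C)[C:4](C)(N)[CH:7]1N`. It is a ring of four carbon atoms: C8, C2, C4 and C7. C8 and C2 share the double bond, and each of them carries a methyl group. C4 carries a methyl group and an amino group. C7 carries a hydrogen and an amino group. The product, `CC(=C/N)/C(C)=C(/C)N`, is an open chain of the same four carbon atoms, with an amino group at each end.

Which bonds have to change? Set the two drawings side by side. C4-C7 breaks, and that opens the ring. C2-C4 rises to a double bond. C8-C7 rises to a double bond as well. C2-C8 drops to a single bond. Nothing new forms between atoms that were apart, and the product is one molecule. The reacting atoms at the transition state form a ring of four atoms, the ring of the reactant itself.

What would one say about the height of the climb from the structures alone? The forecaster reasoned that an amino group on each carbon of the breaking bond should help, since its lone pair could feed into the lengthening bond. It thought that two such groups should bring the barrier down markedly against that of a bare ring. The forecaster mistakenly pictured both amino groups turning outward, though the drawn product has both turned inward, and on that mistaken picture it expected the methyl group next to one of them to turn inward at some cost. The methyl groups around the ring were expected to give some relief on opening.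

For this case the calculation gives a barrier in electronic energy at B3LYP-D3/TZVP in the gas phase (above the reactant as the data set optimised it on its own) that comes to 40.2 kcal/mol. On the height of the climb: the blind forecast of 24.0 kcal/mol for the barrier in electronic energy at B3LYP-D3/TZVP in the gas phase (above the reactant as the data set optimised it on its own) lies 16.2 kcal/mol under the calculated value.

The second question is the length of the opening bond. The forecaster argued that the same amino groups should make the scission less advanced at the saddle point. It therefore expected a bond that was only moderately stretched there.

The geometry of the saddle point has C4-C7 measuring 2.32 Å at the transition state. On this distance: the forecast of 2.12 Å for C4-C7 is 0.20 Å shorter than the calculated value.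

How far has the bond changed in electronic terms? A word on the measures: the bond orders are of Wiberg's kind, in the IAO basis and the charges are IAO charges, at B3LYP-D3(BJ)/def2-SVP on the data set's geometries. The calculation finds a C4-C7 bond order of 0.42 at the transition state, and C4-C7 stands at 57% of its change in bond order. On the place of the saddle point between the two sides: the saddle point is central. The other three ring bonds show a C2-C4 bond order of 1.24 at the transition state, a C2-C8 bond order of 1.51 and a C8-C7 bond order of 1.28. The two carbon atoms that part company show C4 with a charge of 0.11 e and C7 with a charge of -0.08 e.

What remains is the balance between ring and open chain. For the step as a whole the calculation gives a reaction energy in electronic energy at B3LYP-D3/TZVP in the gas phase (between the molecules of the two sides, each as the data set optimised it on its own) that comes to -14.7 kcal/mol. For the way back, closing the chain to the ring, it gives a reverse barrier in electronic energy at B3LYP-D3/TZVP in the gas phase (above the product as the data set optimised it on its own) that comes to 55.0 kcal/mol.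

Answer: a barrier of 40.2 kcal/mol in electronic energy at B3LYP-D3/TZVP in the gas phase (above the reactant as the data set optimised it on its own); C4-C7 at 2.32 Å at the transition state.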